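`CC(C)(C)[C:5](=[CH2:7])[CH-:9][N+:1](C)=[CH2:2]>>CC(C)(C)[C:5]1=[CH:9][N:1](C)[CH2:2][CH2:7]1`

`C[N+:1]([CH-:9][C:5](C1CCC1)=[CH2:7])=[CH2:2]>>C[N:1]1[CH:9]=[C:5](C2CCC2)[CH2:7][CH2:2]1`

One class holds both reactions shown: taken from left to right as drawn, either one is a 1,5-electrocyclisation of a C-vinyl azomethine ylide.

Both reactions share the same reacting atoms, labelled alike in each. On the left-hand side stands an open chain: C2 is a methylene end double-bonded to the cationic nitrogen N1, N1 is bonded to the anionic carbon C9, C9 to C5, and C5 is double-bonded to the methylene end C7. The right-hand side holds a five-membered ring with one nitrogen and no formal charges. Its ring atoms are N1, C2, C7, C5 and C9, each bonded to the next and C9 to N1. The one bond that the right-hand side has and the left-hand side has not is C2-C7, which forms and closes the ring. No pair of atoms loses its bond outright: N1-C2 drops to a single bond, C5-C7 drops to a single bond, and C9-C5 rises to a double bond. The one group that differs is the group on C5: the tert-butyl member carries a tert-butyl group there, the cyclobutyl member a cyclobutyl group, bonded through one of its ring carbons. On each side this group stands on C5 itself, one of the atoms whose bonds change, and next to C7 and C9.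

The same structures, those optimised in the gas phase, are used in both media; the reaction energies compared are electronic ones, from the single level B3LYP-D3(BJ)/def2-SVP; a reaction energy is, for both members, the difference between the reactant and the product, each at its lowest located minimum, left-hand side subtracted from right-hand side; lower means more negative or less positive, and a lower member is named only where the two differ by more than 1.0 kcal/mol.

The tert-butyl member's reaction energy in the gas phase amounts to -41.7 kcal/mol, the cyclobutyl member's to -39.6 kcal/mol; the difference comes to 2.1 kcal/mol, and the lower value belongs to the tert-butyl member.

For the reaction energy in a conductor-like polarizable continuum model of toluene the calculation returns -40.6 kcal/mol for the tert-butyl member and -38.5 kcal/mol for the cyclobutyl member, so that the tert-butyl member lies 2.1 kcal/mol lower.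

The cyclobutyl member's reaction energy less the tert-butyl member's equals the energy of an exchange on paper, in which the cyclobutyl member's reaction runs forwards and the tert-butyl member's backwards.

From the gas phase to the conductor-like model of toluene, +1.1 kcal/mol is the shift of the tert-butyl member's reaction energy and +1.1 kcal/mol that of the cyclobutyl member's: the difference stays at +2.1 kcal/mol, the same to the tenth.

In this class, where 122 pairs of 78 reactions are counted, a pair's difference changes by a median of 0.4 kcal/mol, against 0.9 kcal/mol for a reaction energy alone, both as sizes; in eight pairs out of ten the change is 0.7 kcal/mol or less; a lower member is named in the gas phase in 107 pairs; in the conductor-like model of toluene that member stays lower in 100, gives way in none, and the call is too close in 7; that count includes this pair.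

Looking ahead to the next pair of this class, carry the difference in the gas phase over unchanged; eight times out of ten the difference in the conductor-like model of toluene lies within 0.7 kcal/mol of that; the ranking is kept in 100 of 107 ranked pairs; single reaction energies are shifted at least twice as much, 0.9 kcal/mol against 0.4 kcal/mol in the median; what is measured is the change of medium, not the error of the continuum model.

The rule holds exactly here: the difference is the same to the tenth at both settings; the ranking is the same both times: the tert-butyl member lies lower in the gas phase and in the conductor-like model of toluene.

How often such an estimate holds was counted on some computed cases of the class; for further cases it may hold less often.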